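`CC12CC(C1)[O:8][CH2:7]2`

The bonds to make and break here lie among C7, O8, H7a and H7b in `CC12CC(C1)[O:8][CH2:7]2>>CC12CC(C1)[O+:8]=[C-:7]2.[H][H]`. Steps of two public data sets, computed anew, with the same pattern of forming, breaking and order-changing bonds between the same elements make up its class.

The reactant `CC12[CH2:7][O:8]C(C1)C2` is a saturated bicyclic ether. Its carbon frame is a four-membered ring, and a two-atom bridge of O8 and C7 joins two opposite corners of that ring. One corner is a quaternary carbon carrying a methyl group, and C7 is bonded to it. The other corner carries a single hydrogen, and O8 is bonded to it. The two remaining corners are plain methylene groups. The bridge closes two five-membered rings, each running through O8, C7, both bridged corners and one of the methylene groups. O8 is an ether oxygen with two carbon neighbours and no hydrogen. C7 is a methylene carbon as well: H7a and H7b are its two hydrogens, and beyond them it bears only O8 and the quaternary carbon. The methyl group stands one atom away from C7, and none of its bonds changes.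

Both hydrogens leave the same carbon. C7-H7a breaks, C7-H7b breaks, and H7a-H7b forms, which gives free dihydrogen, `[H][H]`. No partner takes part: one molecule gives two. At the saddle point C7, H7a and H7b form a three-membered ring, and O8 stands outside it. What is new in `CC12[C-:7]=[O+:8]C(C1)C2` lies at the bridge: O8-C7 rises to a double bond, O8 bears a formal positive charge, and C7 bears a formal negative charge and no hydrogen.

Counted from the minimum at the reactant end of the path: electronic energies, gas phase, geometries from B3LYP-D3(BJ)/def2-SVP throughout. -0.7 kcal/mol: by so much this step's barrier moves from B3LYP/def2-SVP, 88.8 kcal/mol, to B3LYP-D3(BJ)/def2-SVP, 88.1 kcal/mol. Eight of ten of the 75 steps of its class computed alike show a move between -0.9 kcal/mol and -0.5 kcal/mol, with a median of -0.7 kcal/mol: this step lies inside that span. For a next step of this class computed alike: add the class's median to the barrier at B3LYP/def2-SVP and allow for 0.2 kcal/mol: in eight of ten or more of these steps the sum lay that near the barrier at B3LYP-D3(BJ)/def2-SVP. For this step too the sum came within the allowance: 88.1 kcal/mol, 0.0 kcal/mol from its barrier at B3LYP-D3(BJ)/def2-SVP; without the median added the miss is 0.7 kcal/mol; this step is one of the 75 steps counted.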